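`C[C:5]1=[CH:1][C@H:6](c2ccccc2)[S:9](=O)(=O)[CH2:7]1>>C[C:5](/[CH:1]=[CH:6]/c1ccccc1)=[CH2:7].O=[S:9]=O`

`N#CC[C:5]1=[CH:1][C@H:6](c2ccccc2)[S:9](=O)(=O)[CH2:7]1>>N#CC[C:5](/[CH:1]=[CH:6]/c1ccccc1)=[CH2:7].O=[S:9]=O`

One class holds both reactions shown: taken from left to right as drawn, either one is a cheletropic loss of sulfur dioxide from a 3-sulfolene to a diene.

Same in both: the left-hand side is one molecule, the right-hand side two, a diene and sulfur dioxide. The left-hand molecule is a five-membered ring running S9, C7, C5, C1, C6 and back to S9. S9 carries two oxygens, C6 a phenyl group, and C1 and C5 share the ring's double bond.

The bond changes are identical in the two members, so one note covers them. C6-S9 and C7-S9 break, and S9 with its two oxygens stands on the right-hand side as sulfur dioxide. C6-C1 rises to a double bond, C5-C7 rises to a double bond, and C1-C5 drops to a single bond. The diene is an open chain running C6, C1, C5, C7, with the phenyl group on C6 and C7 as a methylene end.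

One group differs between the members, and it stands on C5 on both sides. The methyl member has a methyl group there. The cyanomethyl member has a cyanomethyl group there, its methylene carbon bonded to C5 and carrying the cyano group. C5 is itself an atom whose bonds change, as part of both C1-C5 and C5-C7. The atoms of the group are in none of these bonds.

In the solvent model no structure is relaxed again: reactants and products stand as optimised in the gas phase; reaction energies are ranked with their signs, the more negative being the lower, and not ranked at 1.0 kcal/mol or less apart; only the medium changes; the reaction energies stay electronic and at B3LYP-D3(BJ)/def2-SVP; both reaction energies are defined alike: the difference between the separate, relaxed molecules of the two sides, with the left-hand side subtracted.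

In the gas phase the reaction energy of the methyl member is 5.9 kcal/mol and that of the cyanomethyl member 3.8 kcal/mol, so that the cyanomethyl member lies 2.1 kcal/mol lower.

The methyl member's reaction energy in a conductor-like polarizable continuum model of acetonitrile amounts to 9.1 kcal/mol, the cyanomethyl member's to 7.3 kcal/mol: the cyanomethyl member is lower in reaction energy by 1.8 kcal/mol.

On paper, the cyanomethyl member's reaction forwards and the methyl member's backwards add up to an exchange, whose energy is the cyanomethyl member's reaction energy less the methyl member's.

The shifts from the gas phase to the conductor-like model of acetonitrile are +3.2 kcal/mol (the methyl member) and +3.5 kcal/mol (the cyanomethyl member); with its sign, the difference is -2.1 kcal/mol before and -1.8 kcal/mol after the change, 0.3 kcal/mol apart.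

Within the class (365 counted pairs from 285 reactions), 0.5 kcal/mol is the median size of a difference's change, 3.2 kcal/mol that of a reaction energy's shift; in eight pairs out of ten the change is 0.9 kcal/mol or less; 269 pairs can be ranked in the gas phase, and in the conductor-like model of acetonitrile the ranking is unchanged in 258, reversed in none and lost, as too close, in 11; this pair was itself counted.

If the pair is a new one of this class, take the difference as it stands in the gas phase and use that value in the conductor-like model of acetonitrile: eight pairs out of ten stay within 0.9 kcal/mol; of the 269 ranked pairs the ranking survives in 258; the 0.5 kcal/mol of a difference compares with 3.2 kcal/mol for a reaction energy on its own: at least double; what is measured is the change of medium, not the error of the continuum model.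

Carried over unchanged, this pair's difference would be off by 0.3 kcal/mol, within the 0.9 kcal/mol allowed; the ranking is the same both times: the cyanomethyl member lies lower in the gas phase and in the conductor-like model of acetonitrile.

How often such an estimate holds was counted on some computed cases of the class; for further cases it may hold less often.

With the geometries unchanged, a better level, ωB97M-V/def2-TZVP, gives gas-phase reaction energies of +15.5 kcal/mol for the methyl member and +13.3 kcal/mol for the cyanomethyl member.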